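In the reaction `[H]/[N:1]=[C:2](/C)C=C.C[CH2:6][CH3:9]>>C[CH:6]=[CH2:9].C=C[CH:2](C)[NH2:1]`, a methyl group and a vinyl group sit on C2, which is double-bonded to N1, and N1 bears one hydrogen; in the other molecule, C6 is bonded to a methyl group and to C9. This step is classed by the bonds that change in it: a carbon-hydrogen bond forms, a hydrogen-nitrogen bond forms, two carbon-hydrogen bonds break, a carbon-carbon single bond becomes a double bond and a carbon-nitrogen double bond becomes a single bond; the other members are steps that start from two molecules, taken from a public data set and computed anew, that share this pattern. Membership goes by the changing bonds and by which of them share an atom, not by what else the molecules bear; the largest member has 9 non-hydrogen atoms. The first reactant, `[H]/[N:1]=[C:2](/C)C=C`, is an imine whose carbon-carbon double bond stands on C2, next to C2-N1. The second, `C[CH2:6][CH3:9]`, is propane: C6 is its central carbon and bears H6, and C9 is a terminal methyl carbon and bears H9. The two carbons that give up hydrogen are neighbours, and so are the two atoms that take it up. C6-H6 breaks and H6-C2 forms. C9-H9 breaks and H9-N1 forms. C6-C9 rises to a double bond, and C2-N1 drops to a single bond. At the saddle point, C2, N1, H9, C9, C6 and H6 form a ring of six atoms. The products are propene, `[CH2:9]=[CH:6]C`, in which C9 is a methylene end, and an amine, `C=C[CH:2](C)[NH2:1]`, in which C2 now bears the former H6 and N1 is an amino group that holds the former H9. One level throughout, B3LYP-D3(BJ)/def2-SVP, gas phase, geometries and harmonic frequencies included; in this class two molecules meet at the saddle point; each barrier is taken from the separated molecules. A barrier with zero-point energy is the electronic barrier plus the change in the energy that vibrations retain at absolute zero. For this step the calculation gives 43.1 kcal/mol in electronic energy and 40.2 kcal/mol with zero-point energy: its correction is -2.9 kcal/mol. Four in five of 43 counted steps of the class show a correction from -3.8 kcal/mol to -2.5 kcal/mol, median -3.1 kcal/mol; this step's correction lies inside that range. The rule to carry over: electronic barrier less 3.1 kcal/mol gives the barrier with zero-point energy, within 0.7 kcal/mol for at least four in five counted steps. Here: 40.0 kcal/mol with the median correction, 40.2 kcal/mol by the calculation: 0.2 kcal/mol apart, inside the margin. With the geometries unchanged, a better level, ωB97M-V/def2-TZVP, gives this step an electronic barrier of 53.4 kcal/mol.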